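I start with what is drawn: `c1ccc([C:4]#[N+:5][CH2-:9])cc1.FC(F)(F)C[C:3]#[CH:7]>>FC(F)(F)C[C:3]1=[CH:7][CH2:9][N:5]=[C:4]1c1ccccc1`. C4 carries the phenyl ring and a triple bond to N5. N5 bears the positive charge and holds the methylene end C9, which bears the negative one. On the alkyne, C7 is the terminal carbon with its hydrogen. C3 carries a methylene group that leads on to the trifluoromethyl group. Two bonds must form: C4-C3 and C9-C7. The product is a five-membered ring of C3, C7, C9, N5 and C4, and the phenyl ring stays on C4.

As drawn, from left to right, this step is a 1,3-dipolar cycloaddition of a nitrile ylide to an alkyne.

What should this cost? The forecaster judged the dipole to be high in energy and reactive. It reasoned that the trifluoromethyl group would activate the alkyne mildly through induction. It assumed that the exposed terminal carbon C7 would add nothing to the cost. The forecaster concluded that the barrier above the separated molecules should be low.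

And what should the whole step release? The forecaster reasoned that two strong sigma bonds would be gained for one alkyne pi bond and the weak bonding of the ylide. It expected the high energy of the dipole to be set free. It pictured a five-membered product ring with its carbon-nitrogen double bond conjugated to the phenyl ring. The forecaster concluded that the reaction energy should be very favourable.

Now I commit to numbers. The level is ωB97M-V/def2-TZVP//B3LYP-D3(BJ)/def2-SVP in the gas phase and the energies are given in electronic energy, unless something else is named; a barrier is counted from the separated molecules. The calculation finds a barrier in electronic energy above the separated molecules at ωB97M-V/def2-TZVP//B3LYP-D3(BJ)/def2-SVP in the gas phase that comes to 6.8 kcal/mol. The blind forecast of 8.0 kcal/mol for the barrier in electronic energy above the separated molecules at ωB97M-V/def2-TZVP//B3LYP-D3(BJ)/def2-SVP in the gas phase came out 1.2 kcal/mol too high, which counts as a hit.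

I take the starting point next. The two partners can stand as separate molecules, or they can sit together as a complex. Counted from the complex of the two partners the barrier in electronic energy at B3LYP-D3(BJ)/def2-SVP in the gas phase is 6.3 kcal/mol higher than counted from the separated molecules. The depth of the complex is no sharp number here: in a double-zeta basis close partners borrow each other's basis functions, and that lowers both the complex and the transition state by a few kcal/mol against the separated molecules. Now I return to the level of my first barrier and count from the complex once more. The climb comes out as a barrier in electronic energy above the complex of the two partners at ωB97M-V/def2-TZVP//B3LYP-D3(BJ)/def2-SVP in the gas phase that comes to 11.8 kcal/mol.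

Next I keep the structures and change the method. Keeping the structures of the saddle point and of the minima on both sides as B3LYP-D3(BJ)/def2-SVP gave them, the barrier in electronic energy above the separated molecules in the gas phase is 4.2 kcal/mol at B3LYP-D3(BJ)/def2-SVP, 9.0 kcal/mol at B3LYP/6-31G(d), 2.8 kcal/mol at B3LYP-D3(BJ)/6-31G(d), 6.4 kcal/mol at ωB97X-D/def2-SVP and 6.8 kcal/mol at ωB97M-V/def2-TZVP. I take the shifts one at a time. First, set against B3LYP-D3(BJ)/def2-SVP, B3LYP/6-31G(d)//B3LYP-D3(BJ)/def2-SVP raises the barrier, counted from the separated molecules, by 4.8 kcal/mol, both in electronic energy in the gas phase. Second, set against B3LYP-D3(BJ)/def2-SVP, B3LYP-D3(BJ)/6-31G(d)//B3LYP-D3(BJ)/def2-SVP lowers the barrier, counted from the separated molecules, by 1.4 kcal/mol, both in electronic energy in the gas phase. Third, set against B3LYP-D3(BJ)/def2-SVP, ωB97X-D/def2-SVP//B3LYP-D3(BJ)/def2-SVP raises the barrier, counted from the separated molecules, by 2.2 kcal/mol, both in electronic energy in the gas phase.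

Solvent comes last. Going from the gas phase to a conductor-like polarizable continuum model of acetonitrile at B3LYP-D3(BJ)/def2-SVP, in electronic energy, raises the barrier, counted from the separated molecules, by 1.5 kcal/mol, and going from the gas phase to the SMD (solvation model based on density) continuum model of acetonitrile at B3LYP-D3(BJ)/def2-SVP, in electronic energy, raises the barrier, counted from the separated molecules, by 1.6 kcal/mol. Going from the gas phase to a conductor-like polarizable continuum model of toluene at B3LYP-D3(BJ)/def2-SVP, in electronic energy, moves the barrier, counted from the separated molecules, by 0.8 kcal/mol, which counts as about the same, and going from the gas phase to the SMD (solvation model based on density) continuum model of toluene at B3LYP-D3(BJ)/def2-SVP, in electronic energy, raises the barrier, counted from the separated molecules, by 1.3 kcal/mol.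

Now I follow the step to its end, the ring. I write down a reaction energy of -95.8 kcal/mol in electronic energy between the separate, relaxed molecules of the two sides at ωB97M-V/def2-TZVP//B3LYP-D3(BJ)/def2-SVP in the gas phase. The blind forecast of -68.0 kcal/mol for the reaction energy in electronic energy between the separate, relaxed molecules of the two sides at ωB97M-V/def2-TZVP//B3LYP-D3(BJ)/def2-SVP in the gas phase came out 27.8 kcal/mol too high. I note a reaction energy of -90.9 kcal/mol in electronic energy between the minima at the two ends of the path at ωB97M-V/def2-TZVP//B3LYP-D3(BJ)/def2-SVP in the gas phase. Then comes a reaction energy of -86.6 kcal/mol in electronic energy between the minima at the two ends of the path at B3LYP-D3(BJ)/def2-SVP in the gas phase.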